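Two paths start from the same pair of structures, the azide `C=CC[N:8]=[N+:4]=[N-:7]` and the alkyne `CC(=O)c1ccc([C:3]#[CH:2])cc1`. The azide is a chain of three nitrogens: N8 carries the allyl group, N4 stands in the middle and N7 is the terminal atom. The alkyne has two carbons joined by a triple bond: C3 carries the aryl ring with its acetyl group and C2 carries a hydrogen. Each end of the nitrogen chain has to bond to one alkyne carbon, and the ends and the carbons can be paired in two ways. The ketone group and the double bond of the allyl group keep their bonds on both sides of the arrow.

On the substituted carbon at substituted nitrogen path the pairing is `C=CC[N:8]=[N+:4]=[N-:7].CC(=O)c1ccc([C:3]#[CH:2])cc1>>C=CC[n:8]1[n:4][n:7][cH:2][c:3]1-c1ccc(C(C)=O)cc1`. N8-C3 forms and N7-C2 forms, and a ring of five atoms closes, with the aryl ring on the carbon bonded to N8. On the substituted carbon at terminal nitrogen path the pairing is `C=CC[N:8]=[N+:4]=[N-:7].CC(=O)c1ccc([C:3]#[CH:2])cc1>>C=CC[n:8]1[n:4][n:7][c:3](-c2ccc(C(C)=O)cc2)[cH:2]1`. Here N8-C2 forms and N7-C3 forms, and the aryl ring ends up on the carbon bonded to N7. Each path makes two new bonds, and no bond is drawn as broken. N4 stays between N8 and N7 in both products, `C=CCn1nncc1-c1ccc(C(C)=O)cc1` and `C=CCn1cc(-c2ccc(C(C)=O)cc2)nn1`, which differ in where the aryl ring stands.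

Three things are open. What does each transition state look like in its forming bonds? How high is each barrier? And what, if anything, sets the two transition states apart?

Take the forming bonds. On each path the reacting atoms form a ring of five atoms at the transition state, and the question is how much of the new bonding is there at that point. Here by bond order is meant the Wiberg bond order in the IAO basis, at B3LYP-D3(BJ)/def2-SVP. N8-C3 has made 20% of its change in bond order at the transition state of the substituted carbon at substituted nitrogen path, and N7-C2 has made 24% of its change in bond order. With the ends paired the other way, N8-C2 has made 23% of its change in bond order at the transition state of the substituted carbon at terminal nitrogen path, and N7-C3 has made 20% of its change in bond order.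

How high are the two barriers? For the heights, unless something else is named, barriers are counted from the separated molecules and given in electronic energy, in the gas phase, at ωB97M-V/def2-TZVP//B3LYP-D3(BJ)/def2-SVP. From the substituted carbon at substituted nitrogen path to the substituted carbon at terminal nitrogen path the barrier in electronic energy above the separated molecules at ωB97M-V/def2-TZVP//B3LYP-D3(BJ)/def2-SVP in the gas phase goes up by 1.3 kcal/mol, from 18.4 kcal/mol to 19.7 kcal/mol. In the calculation, the substituted carbon at substituted nitrogen path is favoured over the substituted carbon at terminal nitrogen path, of the paths computed.

What sets the two transition states apart? Does one new bond run ahead of its partner on either path? At the transition state of the substituted carbon at substituted nitrogen path, N7-C2 and N8-C3 are about equally far along, and at the transition state of the substituted carbon at terminal nitrogen path, N8-C2 and N7-C3 are about equally far along. And where does the saddle point stand on the way from the two molecules to the ring? The transition state is early in both paths. Put next to each other, the two paths are about the same in the mean share of their change in bond order that the two forming bonds have made and the synchronicity, all at the transition state.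

What of the two ring products? The reaction energy in electronic energy between the separate, relaxed molecules of the two sides at ωB97M-V/def2-TZVP//B3LYP-D3(BJ)/def2-SVP in the gas phase on the substituted carbon at terminal nitrogen path, -76.4 kcal/mol, is lower than that on the substituted carbon at substituted nitrogen path, -74.9 kcal/mol.

How do the two barriers stand at the level of the optimised structures? The barrier in electronic energy above the separated molecules at B3LYP-D3(BJ)/def2-SVP in the gas phase on the substituted carbon at substituted nitrogen path, 12.4 kcal/mol, is lower than that on the substituted carbon at terminal nitrogen path, 13.8 kcal/mol.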